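How do I read the step `[BH3-:3][NH3+:9].FC(F)(F)c1ccc([C:5](C(F)(F)F)=[O:6])cc1>>[BH2:3][NH2:9].FC(F)(F)c1ccc([C@@H:5](C(F)(F)F)[OH:6])cc1`, and how far does its barrier depend on the kind of calculation?

Start with the bonds. Two bonds form, H9-O6 and H3-C5, and two break, H9-N9 and B3-H3. As drawn, from left to right, this step is a transfer of two hydrogens from an amine borane to a carbonyl group.

The first molecule, `[BH3-:3][NH3+:9]`, has one boron atom, B3, joined to one nitrogen atom, N9, and all its other atoms are hydrogens. B3 carries three hydrogens, one of them H3, and is drawn with a formal negative charge. N9 carries three hydrogens, one of them H9, and is drawn with a formal positive charge. H3 and H9 therefore start on neighbouring atoms, one on boron and one on nitrogen.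

The second molecule, `[O:6]=[C:5](c1ccc(C(F)(F)F)cc1)C(F)(F)F`, is a ketone. Its carbonyl carbon, C5, carries a double bond to O6, a trifluoromethyl group and a benzene ring. That ring bears a second trifluoromethyl group, para to C5. The hydrogen from boron, H3, goes to C5, and the hydrogen from nitrogen, H9, goes to O6. In the same step, C5-O6 drops to a single bond.

The products are the alcohol `[OH:6][C@@H:5](c1ccc(C(F)(F)F)cc1)C(F)(F)F` and the neutral molecule `[BH2:3][NH2:9]`. In the alcohol, C5 is a stereocentre, drawn with one configuration, that now bears the former H3, and O6 now bears the former H9. In the other product, B3 and N9 each carry two hydrogens, and the formal charges are gone.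

Electronic energies in the gas phase, barriers from the complex of the two partners; both levels on geometries from B3LYP-D3(BJ)/def2-SVP. At M06-2X/def2-TZVP the saddle point lies 0.6 kcal/mol below the separated molecules and above the complex to which they first bind, 8.6 kcal/mol below them: the barriers here count from that complex. This step's barrier is 8.0 kcal/mol at M06-2X/def2-TZVP and 9.7 kcal/mol at ωB97M-V/def2-TZVP: it moves by +1.7 kcal/mol. Over 155 steps of the class, computed alike, that change has a median of +2.3 kcal/mol; its middle eight tenths run from +1.7 kcal/mol to +2.9 kcal/mol: this step lies at the lower edge of that span. What to allow for on a next step of this class computed alike: 0.6 kcal/mol around the barrier at M06-2X/def2-TZVP with the class's median added, as in eight of ten or more of these steps. For this step too the sum came within the allowance: 10.3 kcal/mol, 0.6 kcal/mol from its barrier at ωB97M-V/def2-TZVP; without the median added the miss is 1.7 kcal/mol; this step is one of the 155 steps counted.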